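`C[CH:3]=[N+:1]=[N-:4].CN(C)[CH:9]=[CH2:8]`

Look at the ring of five atoms in which everything happens: C3, N1 and N4 from `CC=[N+]=[N-]`, and C8 and C9 from `C=CN(C)C`. At the saddle point these reacting atoms form that ring. Here is the whole step with its labels: `C[CH:3]=[N+:1]=[N-:4].CN(C)[CH:9]=[CH2:8]>>CN(C)[C@@H:9]1[C@H:3](C)[N:1]=[N:4][CH2:8]1`. What has to happen? Read it off the drawing. C3 carries a methyl group and is one end of the three-atom unit; N4, with its formal negative charge, is the other end. C9 carries the dimethylamino group, and C8 is the methylene end of the alkene. C3-C9 forms and N4-C8 forms. C3-N1 drops to a single bond, and C9-C8 drops to a single bond. The product `C[C@@H:3]1[N:1]=[N:4][CH2:8][C@@H:9]1N(C)C` keeps a nitrogen-nitrogen double bond between N1 and N4.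

Now you want an energy, and an energy always belongs to some level. So fix the convention: the level is B3LYP-D3(BJ)/def2-SVP in the gas phase and the energies are given in electronic energy, unless something else is named; a barrier is counted from the separated molecules. The saddle point and the minima on both sides were optimised there, and every other level named below is a single point on those geometries. How high is the climb at the geometries' own level? The calculation finds a 16.8 kcal/mol barrier in electronic energy above the separated molecules at B3LYP-D3(BJ)/def2-SVP in the gas phase. And what lies on the far side? The product side stands at a -27.4 kcal/mol reaction energy in electronic energy between the separate, relaxed molecules of the two sides at B3LYP-D3(BJ)/def2-SVP in the gas phase.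

What does the number become when you keep the geometries and change the level? Take the levels by name, one after another. You get a 24.7 kcal/mol barrier in electronic energy above the separated molecules at B3LYP/def2-SVP//B3LYP-D3(BJ)/def2-SVP in the gas phase. Set beside the starting value, in electronic energy in the gas phase, the change from B3LYP-D3(BJ)/def2-SVP to B3LYP/def2-SVP//B3LYP-D3(BJ)/def2-SVP raises the barrier, counted from the separated molecules, by 7.9 kcal/mol. Change the basis set next, and the result is a 22.7 kcal/mol barrier in electronic energy above the separated molecules at B3LYP/6-31G(d)//B3LYP-D3(BJ)/def2-SVP in the gas phase. Here in electronic energy in the gas phase, the change from B3LYP-D3(BJ)/def2-SVP to B3LYP/6-31G(d)//B3LYP-D3(BJ)/def2-SVP raises the barrier, counted from the separated molecules, by 6.0 kcal/mol.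

Which level comes next? It is one with a new name, and for it in electronic energy in the gas phase, the change from B3LYP-D3(BJ)/def2-SVP to M06-2X/6-31G(d)//B3LYP-D3(BJ)/def2-SVP moves the barrier, counted from the separated molecules, by 0.6 kcal/mol, which counts as about the same. Its partner with the other basis set yields a 19.1 kcal/mol barrier in electronic energy above the separated molecules at M06-2X/6-311+G(d,p)//B3LYP-D3(BJ)/def2-SVP in the gas phase. For that level, in electronic energy in the gas phase, the change from B3LYP-D3(BJ)/def2-SVP to M06-2X/6-311+G(d,p)//B3LYP-D3(BJ)/def2-SVP raises the barrier, counted from the separated molecules, by 2.4 kcal/mol. One level remains on your list, and for it in electronic energy in the gas phase, the change from B3LYP-D3(BJ)/def2-SVP to PBE0-D3(BJ)/def2-TZVP//B3LYP-D3(BJ)/def2-SVP raises the barrier, counted from the separated molecules, by 1.3 kcal/mol.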